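A: Start with what the forecaster could see. It had the two drawn structures, `C[C@H]1C[CH2:3]/[C:7]1=[N:9]\[OH:8]` and `CC[C@H](C)C#[N+][O-]`, the list of bonds that change, and the level and the medium. It had no geometry and no energy from the calculation.

B: And what do the drawings themselves say?

A: The reactant is a four-membered carbon ring whose carbon C7 carries the oxime group, with a methyl group on the neighbouring ring carbon. In the step C3-C7 breaks, O8-H8 breaks, and C3-H8 forms. The ring is opened, and C3 becomes the end of an open chain. The labelled reaction is `C[C@H]1C[CH2:3]/[C:7]1=[N:9]\[OH:8]>>C[C@@H](C[CH3:3])[C:7]#[N+:9][O-:8]`.

B: How did the forecaster get from there to a barrier?

A: The forecaster pictured one act in which the hydrogen moves across while the ring bond opens. The forecaster reasoned that the small loop of reacting atoms would be cramped against the roomier loop of an ordinary retro-ene process, and that this should push the barrier up. It thought that opening the four-membered ring should give some of that back. The methyl group was thought to be a spectator that should change nothing of note.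

B: And the look of the saddle point?

A: The forecaster judged that the bonds given up and the bonds won should roughly balance. From that it inferred that the transition state would be central. It expected the ring bond to be stretched beyond bonding distance there, and it expected the hydroxyl bond to be lengthened with the hydrogen still on its way.

B: Then the geometry. What ring do the reacting atoms make?

A: At the transition state the reacting atoms form a ring of five atoms, and the path has a single stage. For the ring bond the optimised structures have C3-C7 measuring 1.52 Å at the reactant end of the path and C3-C7 measuring 2.00 Å at the transition state. On that distance: the forecast of 2.15 Å for C3-C7 came out 0.15 Å too long, which counts as a hit.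

B: And the hydroxyl bond?

A: The path starts with O8-H8 measuring 0.98 Å at the reactant end of the path, and the saddle point shows O8-H8 measuring 1.36 Å at the transition state. The forecast of 1.30 Å for O8-H8 came out 0.06 Å too short, which counts as a hit. The new bond to carbon appears there with C3-H8 measuring 1.35 Å.

B: Which motion carries the molecule over the top?

A: The saddle point has a single imaginary frequency of 1393i cm-1. Within that mode, of the stretching of the three forming and breaking bonds in the imaginary mode, O8-H8 makes up 49%, and of the stretching of the three forming and breaking bonds in the imaginary mode, C3-C7 makes up 2%.

B: How far have the bonds come? Say what a bond order means here.

A: A word on definitions: bond orders are Wiberg bond orders in the IAO basis and charges are IAO charges, at B3LYP-D3(BJ)/def2-SVP. By that count C3-C7 stands at 60% of its change in bond order at the transition state, and C3-H8 stands at 53% of its change in bond order. Over the set, on average the three forming and breaking bonds stand at 56% of their change in bond order. As for where the saddle point lies, the blind forecast that the transition state would be central holds: the saddle point is central.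

B: Does C3 take up charge on the way?

A: The calculation assigns a charge of -0.29 e on C3 at the reactant end of the path and a charge of -0.42 e on C3 at the transition state.

B: Now the energies. Under what convention?

A: Throughout, the level is ωB97M-V/def2-TZVP//B3LYP-D3(BJ)/def2-SVP in the gas phase and the energies are given in electronic energy, unless something else is named; a barrier is counted from the minimum at the reactant end of the path. Between the two ends the calculation finds a reaction energy in electronic energy between the minima at the two ends of the path at ωB97M-V/def2-TZVP//B3LYP-D3(BJ)/def2-SVP in the gas phase that comes to 1.3 kcal/mol.

B: And how high is the climb?

A: On the geometry's own level it comes out as a barrier of 56.9 kcal/mol in electronic energy above the minimum at the reactant end of the path at B3LYP-D3(BJ)/def2-SVP in the gas phase. A second functional gives a barrier of 62.7 kcal/mol in electronic energy above the minimum at the reactant end of the path at M06-2X/def2-TZVP//B3LYP-D3(BJ)/def2-SVP in the gas phase. The reference value is a barrier of 61.6 kcal/mol in electronic energy above the minimum at the reactant end of the path at ωB97M-V/def2-TZVP//B3LYP-D3(BJ)/def2-SVP in the gas phase.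

B: Against that value?

A: The blind forecast of 42.0 kcal/mol for the barrier in electronic energy above the minimum at the reactant end of the path at ωB97M-V/def2-TZVP//B3LYP-D3(BJ)/def2-SVP in the gas phase came out 19.6 kcal/mol too low.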